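`O=[C:2]=[N:7]/[C:3](O)=[CH:1]/O`

Take the ring of four reacting atoms at the saddle point, C1, C2, N7 and C3, and keep it in view while you read the reaction: `O=[C:2]=[N:7]/[C:3](O)=[CH:1]/O>>O=[C:2]1[N:7]=[C:3](O)[C@H:1]1O`. What changes in this step is this: a carbon-carbon bond forms, a carbon-nitrogen single bond becomes a double bond, a carbon-carbon double bond becomes a single bond and a carbon-nitrogen double bond becomes a single bond; the class of this step holds steps that start from one molecule, taken from a public data set and computed anew, that share one pattern of such changes with it. The class takes in which changing bonds share an atom and leaves out all else in a structure; in size the members go up to 10 non-hydrogen atoms.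

What is the reactant? You have an open chain, one molecule with no ring anywhere in it. At one end stands an isocyanate group: C2 carries a terminal oxygen by a double bond and is doubly bonded to N7 as well. N7 is singly bonded to C3, and C3 is one end of the carbon-carbon double bond of an enediol. C3 bears a hydroxyl group. C1, at the other end of that double bond, bears a hydroxyl group and a hydrogen. Which atoms have to meet? C1 and C2, with C3 and N7 between them in the chain. The new bond C1-C2 forms. C3-C1 drops to a single bond, C3-N7 rises to a double bond, and N7-C2 drops to a single bond. And what is new in the product? It is a ring, closed through C1-C2. C2 is now a carbonyl carbon, C3 bears its hydroxyl group on a carbon-nitrogen double bond, and C1 is a stereocentre with its hydrogen and hydroxyl group.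

B3LYP-D3(BJ)/def2-SVP, gas phase, for energies, geometries and harmonic frequencies alike; in this class one molecule passes through the saddle point, and both barriers count from the minimum at the reactant end of the path. Vibrations keep half a quantum each even at absolute zero: the zero-point energy; its change on the way to the saddle point goes into the barrier. This step's barrier is 34.0 kcal/mol in electronic energy and 33.4 kcal/mol with zero-point energy: a correction of -0.6 kcal/mol. Over 190 counted steps of the class: a median correction of -0.9 kcal/mol, -1.7 kcal/mol to -0.4 kcal/mol for four in five; this step's correction lies inside that range. With only the electronic barrier of a further step in hand: take off 0.9 kcal/mol, keep 0.8 kcal/mol as margin; at least four of five counted steps lay inside. Here: 33.1 kcal/mol with the median correction, 33.4 kcal/mol by the calculation: 0.3 kcal/mol apart, inside the margin.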